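The question is which bonds change in `O=[C:8]=[CH:9]/[CH:2]=[C:4](/c1ccc(Cl)cc1)[CH:1]=[CH2:3]>>O=[C:8]1[CH2:3][CH:1]=[C:4](c2ccc(Cl)cc2)[CH:2]=[CH:9]1`, and what barrier the step carries. As drawn, from left to right, this step is a six-electron ring closure of a dienylketene to a cyclohexa-2,4-dienone. C8 is the ketene carbon: it carries the oxygen by a double bond and is doubly bonded to C9 as well. C9 bears one hydrogen and links C8 to C2. C3 is the methylene end of the vinyl group on C1. C4, bonded to both C1 and C2, bears the para-chlorophenyl group, and C1 and C2 each bear one hydrogen. Across the C2-C4 double bond, C9 is drawn cis to C1 and trans to the aryl group. One bond forms, C8-C3, joining the ketene carbon to the methylene end. C8-C9 drops to a single bond. C2-C4 drops to a single bond. C1-C3 drops to a single bond. C9-C2 rises to a double bond. C4-C1 rises to a double bond. The product `O=[C:8]1[CH:9]=[CH:2][C:4](c2ccc(Cl)cc2)=[CH:1][CH2:3]1` is a six-membered ring in which C8 is a ketone carbon flanked by the methylene carbon C3 and by C9. As its zero a barrier has the minimum at the reactant end of the path; one level serves throughout, B3LYP-D3(BJ)/def2-SVP, and the energies are electronic; a solvent model enters by single points alone, on the geometries optimised in the gas phase. This step's barrier stands at 6.8 kcal/mol in the gas phase and at 6.6 kcal/mol in a conductor-like polarizable continuum model of toluene, a shift of -0.2 kcal/mol with the change of medium. In the class as counted, 67 steps, the barrier shifts by a median of -0.2 kcal/mol, in eight of ten steps by -0.3 kcal/mol to -0.1 kcal/mol; this step is one of the counted; it lies within that span. If a further step of this class is in question, take 0.2 kcal/mol off its barrier in the gas phase to estimate the one in the conductor-like model of toluene, plus or minus 0.1 kcal/mol, the span's greatest distance from the median; the margin tells how well the one medium's barrier can stand in for the other's, nothing on the continuum model's accuracy. Put to this step, the rule gives 6.8 kcal/mol less 0.2 kcal/mol, or 6.6 kcal/mol: to the tenth the barrier computed in the conductor-like model of toluene; the barrier in the gas phase, left as it is, lies 0.2 kcal/mol from the value computed in the conductor-like model of toluene.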